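The question is how high the barrier of the step `COC(=O)[C:5]#[N+:4][N-:9]C.FC(F)[C:7]#[CH:1]>>COC(=O)[c:5]1[n:4][n:9](C)[cH:1][c:7]1C(F)F` stands, how long its two forming bonds are at the transition state, and what that transition state looks like.

The forecaster saw the structures, the bonds that change, the level and the medium, and it saw no number of the calculation. The answer therefore starts from the drawn atoms. As drawn, from left to right, this step is a 1,3-dipolar cycloaddition of a nitrile imine to an alkyne. Partner A is `C[N-:9][N+:4]#[C:5]C(=O)OC`, which bears N4, C5 and N9, and partner B is `[CH:1]#[C:7]C(F)F`, which bears C1 and C7. In partner A, C5 carries the ester group and is triple-bonded to N4, which bears a formal positive charge. N9 is bonded to N4, bears a formal negative charge and carries the methyl group. In partner B, C7 carries the difluoromethyl group and is triple-bonded to C1, the terminal carbon with its hydrogen. As drawn, C5-C7 forms and N9-C1 forms, and these two new bonds close a ring of five atoms: C5, N4, N9, C1 and C7.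

The forecaster reasoned that the new ring would make the step strongly exothermic. It expected an early transition state with both forming bonds still long. The forecaster reasoned that the ester group would make C5 the electrophilic end of the dipole. It reasoned that the difluoromethyl group would draw electron density from the alkyne and would leave C1 the richer of its two carbons, but that ranking is probably mistaken, as such a group usually makes the terminal carbon the poorer, electrophilic one. The forecaster thought that this pairing would put C5 on the supposedly poorer carbon C7 and N9 on the supposedly richer carbon C1. It argued that C5 should have the larger frontier-orbital coefficient and that C7 should tolerate partial negative charge. The forecaster concluded that C5-C7 should be noticeably shorter than N9-C1 at the transition state. For the barrier, the partners should both be electron-poor and the orbital matching should be only moderate. The forecaster judged this regiochemistry to be the less favoured one for a terminal alkyne. It reasoned that these points should push the barrier up, while the high reactivity of the dipole should pull the other way.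

Now the calculation, beginning with the geometry. The path has a single stage, and its saddle point has a single imaginary frequency of 306i cm-1. The carbon-carbon contact comes first in this account, with C5-C7 measuring 2.34 Å at the transition state. The forecast of 2.22 Å for C5-C7 was 0.12 Å too short, which counts as a hit. At the nitrogen end of the new ring, the optimised structure has N9-C1 measuring 2.43 Å. The forecast of 2.42 Å for N9-C1 was 0.01 Å too short, which counts as a hit. For comparison, the finished ring has C5-C7 measuring 1.42 Å at the product end of the path and N9-C1 measuring 1.36 Å.

How far have the bonds come at the saddle point? Charges are IAO charges and bond orders are Wiberg bond orders in the IAO basis, at B3LYP-D3(BJ)/def2-SVP. The two contacts show a C5-C7 bond order of 0.20 at the transition state and an N9-C1 bond order of 0.18. Inside the partners stand an N4-N9 bond order of 1.53, a C5-N4 bond order of 2.03 and a C7-C1 bond order of 2.65. C5-C7 has covered 16% of the way to its product bond order, and N9-C1 has covered 14% of the way to its product bond order. The two forming bonds have made 15% of their change in bond order on average. C5-C7 and N9-C1 are about equally far along at the transition state, and the step has a synchronicity of 0.95 at the transition state. The blind forecast that the transition state would be early holds: this is an early transition state.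

The next matter is the frontier orbitals of the separate partners. Partner A has the HOMO of partner A at -6.5 eV at B3LYP-D3(BJ)/def2-SVP and the LUMO of partner A at -1.3 eV at B3LYP-D3(BJ)/def2-SVP. Partner B has the HOMO of partner B at -8.5 eV at B3LYP-D3(BJ)/def2-SVP and the LUMO of partner B at -0.1 eV at B3LYP-D3(BJ)/def2-SVP. The gap from the HOMO of partner A to the LUMO of partner B at B3LYP-D3(BJ)/def2-SVP, 6.4 eV, is smaller than the gap from the HOMO of partner B to the LUMO of partner A at B3LYP-D3(BJ)/def2-SVP, 7.2 eV. Partner A has given up 0.06 e of charge at the transition state, and partner B has taken up 0.06 e of charge at the transition state.

That leaves the energies. For these, unless something else is named, an energy here is an electronic energy at B3LYP-D3(BJ)/def2-TZVP on geometries from B3LYP-D3(BJ)/def2-SVP in the gas phase and a barrier is counted from the complex of the two partners. The cost of bending the partners into their saddle-point shapes comes first. The electronic distortion energy of partner A at B3LYP-D3(BJ)/def2-SVP in the gas phase, 10.0 kcal/mol, is larger than that of partner B, 5.0 kcal/mol. Opposite that cost stands an electronic interaction energy of -14.4 kcal/mol between the two distorted partners at the transition state at B3LYP-D3(BJ)/def2-SVP in the gas phase. The whole step comes with a -105.5 kcal/mol reaction energy at B3LYP-D3(BJ)/def2-TZVP//B3LYP-D3(BJ)/def2-SVP in the gas phase, in electronic energy, between the minima at the two ends of the path. The last quantity is the height of the step, which comes out as a barrier of 9.1 kcal/mol at B3LYP-D3(BJ)/def2-TZVP//B3LYP-D3(BJ)/def2-SVP in the gas phase, in electronic energy, above the complex of the two partners. The blind forecast of 13.0 kcal/mol for the barrier in electronic energy above the complex of the two partners at B3LYP-D3(BJ)/def2-TZVP//B3LYP-D3(BJ)/def2-SVP in the gas phase was 3.9 kcal/mol too high.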